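What number do I quote when someone asks for the barrier of this step?

Let's begin with the bonds. Two bonds have to form in `C[CH:9]=[N+:4]=[N-:3].CN(c1ccccc1)[C:7]#[N:2]>>CN(c1ccccc1)[C:7]1=[N:2][N:3]=[N:4][C@H:9]1C`: C9-C7 and N3-N2. C9-N4 drops to a single bond. C7-N2 is drawn triple in the reactant and double in the product. The new ring holds five atoms: C7, N2, N3, N4 and C9. As drawn, from left to right, this step is a 1,3-dipolar cycloaddition of a diazo compound to a nitrile.

C9 carries a methyl group, and C7 carries a nitrogen with a methyl and a phenyl group. The barrier of one saddle point can be quoted as several numbers, all of them correct. Which kind of energy are we quoting? From which zero are we counting? How far apart do those choices put the numbers?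

We need a convention before any value: energies are given in electronic energy at ωB97M-V/def2-TZVP//B3LYP-D3(BJ)/def2-SVP in the gas phase, unless something else is named, and a barrier is counted from the separated molecules. On that footing, the calculation gives a 19.4 kcal/mol barrier in electronic energy above the separated molecules at ωB97M-V/def2-TZVP//B3LYP-D3(BJ)/def2-SVP in the gas phase.

Now let's walk through the kinds of energy, keeping the separated molecules as the zero. The zero-point correction brings a 20.6 kcal/mol barrier in electronic energy with zero-point energy above the separated molecules at ωB97M-V/def2-TZVP//B3LYP-D3(BJ)/def2-SVP in the gas phase. Enthalpy comes next, with a 19.9 kcal/mol barrier in enthalpy above the separated molecules at ωB97M-V/def2-TZVP//B3LYP-D3(BJ)/def2-SVP in the gas phase.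

Then we reach free energy. Taken as a barrier, this quantity is the cost of reaching the transition state at a stated temperature and standard state, and it is what enters the rate constant.

The harmonic treatment yields a 33.6 kcal/mol barrier in free energy (harmonic, 1 atm) above the separated molecules at ωB97M-V/def2-TZVP//B3LYP-D3(BJ)/def2-SVP in the gas phase. With the low modes treated after Grimme, we have a 34.1 kcal/mol barrier in free energy (low modes after Grimme, 1 atm) above the separated molecules at ωB97M-V/def2-TZVP//B3LYP-D3(BJ)/def2-SVP in the gas phase. The standard state remains. The harmonic treatment now yields a 31.7 kcal/mol barrier in free energy (harmonic, 1 M) above the separated molecules at ωB97M-V/def2-TZVP//B3LYP-D3(BJ)/def2-SVP in the gas phase. The Grimme treatment yields a 32.2 kcal/mol barrier in free energy (low modes after Grimme, 1 M) above the separated molecules at ωB97M-V/def2-TZVP//B3LYP-D3(BJ)/def2-SVP in the gas phase.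

So far, our zero has been the separated molecules. The two partners also form a complex, and that gives us a second zero. Counted from it, the computed value is a 24.3 kcal/mol barrier in electronic energy above the complex of the two partners at ωB97M-V/def2-TZVP//B3LYP-D3(BJ)/def2-SVP in the gas phase. Its free-energy counterpart is a 28.2 kcal/mol barrier in free energy (harmonic, 1 M) above the complex of the two partners at ωB97M-V/def2-TZVP//B3LYP-D3(BJ)/def2-SVP in the gas phase.

How far apart do the two zeros lie at the level of the geometries? Counted from the complex of the two partners the barrier in electronic energy at B3LYP-D3(BJ)/def2-SVP in the gas phase is 6.4 kcal/mol higher than counted from the separated molecules. Keep basis-set superposition in mind: with a double-zeta basis, partners that sit close use each other's basis functions, so the complex and the saddle point both come out a few kcal/mol too low relative to the separated molecules.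

Now for where the step leads. The path has a reaction energy of -17.0 kcal/mol in electronic energy between the minima at the two ends of the path at B3LYP-D3(BJ)/def2-SVP in the gas phase. It also has a reaction energy of -22.1 kcal/mol in electronic energy between the minima at the two ends of the path at ωB97M-V/def2-TZVP//B3LYP-D3(BJ)/def2-SVP in the gas phase.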